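A: Take the step as drawn, `c1cc(-c2ccoc2)c[c:6]([N+:5]#[C-:1])c1>>c1cc(-c2ccoc2)c[c:6]([C:1]#[N:5])c1`. On the left, N5 stands on the ring carbon C6 and carries C1 as its terminal atom, with a formal plus charge on N5 and a formal minus charge on C1.

B: And what stands next to C6?

A: Each ring neighbour of C6 carries a hydrogen. The other substituent on the benzene ring is a furan ring, meta to the isocyanide group.

B: What has to change between the two sides?

A: On the right, C1 stands on C6 and N5 is the terminal atom, with no formal charges left. C6-C1 forms and C6-N5 breaks.

A: The step drawn here, read from left to right, is a rearrangement of an isocyanide to a nitrile.

B: Where were the structures found?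

A: The saddle point and the minima on both sides were optimised at B3LYP-D3(BJ)/def2-SVP. The two other levels, B3LYP/def2-SVP and ωB97X-D/def2-SVP, are single points on those geometries.

B: Then three questions are open. How high is the barrier at the level of the geometry? How far does the number differ at each of the other two levels? And what is the reaction energy?

A: For all of these, the level is B3LYP-D3(BJ)/def2-SVP in the gas phase and the energies are given in electronic energy, unless something else is named; a barrier is counted from the reactant at its lowest located minimum.

B: Take the shifts ahead of the barriers. What does going to B3LYP/def2-SVP do?

A: In the calculation, set against B3LYP-D3(BJ)/def2-SVP, B3LYP/def2-SVP//B3LYP-D3(BJ)/def2-SVP moves the barrier, counted from the reactant at its lowest located minimum, by 0.3 kcal/mol, which counts as about the same, both in electronic energy in the gas phase.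

B: And going to ωB97X-D/def2-SVP?

A: Here, set against B3LYP-D3(BJ)/def2-SVP, ωB97X-D/def2-SVP//B3LYP-D3(BJ)/def2-SVP moves the barrier, counted from the reactant at its lowest located minimum, by 0.0 kcal/mol, which counts as about the same, both in electronic energy in the gas phase.

B: Now the barriers themselves, with the level of the geometry ahead of the other two.

A: The calculation gives a 42.2 kcal/mol barrier in electronic energy above the reactant at its lowest located minimum at B3LYP-D3(BJ)/def2-SVP in the gas phase. Next comes a 42.0 kcal/mol barrier in electronic energy above the reactant at its lowest located minimum at B3LYP/def2-SVP//B3LYP-D3(BJ)/def2-SVP in the gas phase. Then comes a 42.2 kcal/mol barrier in electronic energy above the reactant at its lowest located minimum at ωB97X-D/def2-SVP//B3LYP-D3(BJ)/def2-SVP in the gas phase.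

B: And the reaction energies, in the same order of levels?

A: The step from left to right has a reaction energy in electronic energy between the separate, relaxed molecules of the two sides at B3LYP-D3(BJ)/def2-SVP in the gas phase that comes to -19.2 kcal/mol. Beside it stands a reaction energy in electronic energy between the separate, relaxed molecules of the two sides at B3LYP/def2-SVP//B3LYP-D3(BJ)/def2-SVP in the gas phase that comes to -19.4 kcal/mol. The third entry is a reaction energy in electronic energy between the separate, relaxed molecules of the two sides at ωB97X-D/def2-SVP//B3LYP-D3(BJ)/def2-SVP in the gas phase that comes to -18.8 kcal/mol.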